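Student: How far apart do two kinds of calculation put the barrier of this step, and what do I allow for on a next step of its class?

Tutor: Look at what sits on the reacting atoms in `CCC(=O)[N-:8][N+:9](C)=[CH2:2].CC[C:3]#[CH:1]>>CCC(=O)[N:8]1[N:9](C)[CH2:2][C:3](CC)=[CH:1]1`. As drawn, from left to right, this step is a 1,3-dipolar cycloaddition of an azomethine imine to an alkyne. In the azomethine imine, N8 bears the formal negative charge and a propanoyl group, attached through its carbonyl carbon. Its neighbour N9 bears the formal positive charge and a methyl group, and a double bond joins N9 to C2, a methylene end with two hydrogens. In the alkyne, a triple bond joins C3 and C1. C3 bears an ethyl group, and C1 is the terminal carbon with one hydrogen. Two bonds form: C2-C3 and N8-C1. The double bond C2-N9 drops to a single bond, and the triple bond C3-C1 drops to a double bond. The product is a neutral five-membered ring with two adjacent nitrogens, and the one double bond of that ring lies between C1 and the ethyl-bearing C3.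

Counted from the separated molecules: electronic energies, gas phase, geometries from B3LYP-D3(BJ)/def2-SVP throughout. This step's barrier is 15.4 kcal/mol at M06-2X/def2-TZVP and 14.7 kcal/mol at ωB97M-V/def2-TZVP: it moves by -0.7 kcal/mol. Its class, 392 steps computed alike, has a median of -1.1 kcal/mol for that change, with eight of ten from -1.6 kcal/mol to -0.5 kcal/mol: this step lies inside that span. For a next step of this class computed alike, add the class's median to its barrier at M06-2X/def2-TZVP and allow 0.6 kcal/mol either way for the barrier at ωB97M-V/def2-TZVP: among the steps counted the allowance covered eight of ten or more. If nothing is added, this step's barrier at M06-2X/def2-TZVP is 0.7 kcal/mol off the one at ωB97M-V/def2-TZVP; adding the median gives 14.3 kcal/mol and leaves 0.4 kcal/mol: within the allowance. This step is itself among the 392 steps counted.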